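`C[CH2:6][OH:9].Clc1ccccc1[C:8](C1CC1)=[O:4]>>C[CH:6]=[O:9].Clc1ccccc1[C@@H:8](C1CC1)[OH:4]`

`C[CH2:6][OH:9].Fc1ccccc1[C:8](C1CC1)=[O:4]>>C[CH:6]=[O:9].Fc1ccccc1[C@@H:8](C1CC1)[OH:4]`

As drawn, from left to right, either reaction is an uncatalysed transfer of two hydrogens from an alcohol to a carbonyl group.

A single atom separates the two drawings: the 2-chlorophenyl member has chlorine on its benzene ring where the 2-fluorophenyl member has fluorine. That ring is the changed group, and it sits directly on C8, a reacting atom. The halogen itself stands further off, on the ring carbon beside the point of attachment, and is bonded to no reacting atom.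

The rest is common to both members. One partner is ethanol, in which C6 carries the oxygen O9, with H6 on C6 and H9 on O9. The other partner is a ketone: its carbonyl carbon C8 is double-bonded to O4 and carries a cyclopropyl ring as well as the halogenated benzene ring.

Two bonds break, H6-C6 and O9-H9. Two bonds form, H6-C8 and H9-O4. C6-O9 rises to a double bond, and C8-O4 drops to a single bond.

Ethanol ends up as acetaldehyde in both members. The ketone ends up as a secondary alcohol, drawn with one configuration at C8, where H6, the hydroxyl oxygen O4 with the former H9 on it, the cyclopropyl ring and the halogenated benzene ring all sit on the same carbon.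

No structure is optimised anew for either level: the geometries are those of B3LYP-D3(BJ)/def2-SVP; the kind of energy and the medium stay the same throughout: electronic energy, in the gas phase; no lower barrier is named where the two lie within 1.0 kcal/mol; a barrier means, for both members, the height above the separated molecules.

The barriers at B3LYP/def2-SVP are 25.5 kcal/mol for the 2-chlorophenyl member and 27.0 kcal/mol for the 2-fluorophenyl member; between the two lies a gap of 1.5 kcal/mol, the 2-chlorophenyl member being the lower.

At B3LYP-D3(BJ)/def2-SVP the calculation gives 17.8 kcal/mol for the 2-chlorophenyl member and 19.8 kcal/mol for the 2-fluorophenyl member, a gap of 2.0 kcal/mol with the 2-chlorophenyl member as the lower.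

The 2-chlorophenyl member's barrier moves by -7.7 kcal/mol from B3LYP/def2-SVP to B3LYP-D3(BJ)/def2-SVP, the 2-fluorophenyl member's by -7.2 kcal/mol; with its sign, as the 2-fluorophenyl member's barrier less the 2-chlorophenyl member's, the gap reads +1.5 kcal/mol and then +2.0 kcal/mol: a move of 0.5 kcal/mol.

Among 271 counted pairs that 267 reactions of the class form, the sizes of the moves have these medians: 5.4 kcal/mol for a barrier, 0.6 kcal/mol for a gap; for eight of ten gaps the move is 1.1 kcal/mol or less; where the gap is called at B3LYP/def2-SVP, in 164 pairs, the order holds at B3LYP-D3(BJ)/def2-SVP in 131, turns in none and is too close to call in 33; the class's count takes in this pair too.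

If a further pair of this class is in question, what the gap is at B3LYP/def2-SVP serves as the estimate at B3LYP-D3(BJ)/def2-SVP, and eight of ten stay within 1.1 kcal/mol of that; a barrier by itself moves by 5.4 kcal/mol in the median, at least twice as far as a gap (0.6 kcal/mol); these numbers leave aside how near either level comes to the truth.

Worked on this pair: a move of 0.5 kcal/mol, within the allowance of 1.1 kcal/mol; the order of the two holds, with the 2-chlorophenyl member the lower at B3LYP/def2-SVP as at B3LYP-D3(BJ)/def2-SVP.

How often such an estimate holds was counted on some computed cases of the class; for further cases it may hold less often.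

On the same geometries the more reliable ωB97M-V/def2-TZVP gives barriers of 27.3 kcal/mol for the 2-chlorophenyl member and 28.1 kcal/mol for the 2-fluorophenyl member. By those values the two barriers are too close to rank.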